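One bond has to be made and one has to be broken in `C[SiH:8](C)[CH2:2]/[CH:5]=[CH:3]/c1cccnc1>>C[SiH:8](C)[C@H:3](c1cccnc1)[CH:5]=[CH2:2]`: Si8-C3 forms and Si8-C2 breaks. The step drawn here, read from left to right, is a 1,3-silyl shift of an allylsilane. In the reactant, Si8 carries two methyl groups and one hydrogen, and its fourth bond goes to the methylene carbon C2. C2 is joined to C5, C5 is joined by the drawn double bond to C3, and C3 bears the pyridine ring. Silicon stands at one end of a three-carbon chain, and the new bond joins it to the other end. In the product, C3 carries Si8, the pyridine ring, one hydrogen and C5, and C2 is the terminal methylene of a vinyl group. The two methyl groups and the hydrogen stay on Si8. Bond orders are Wiberg bond orders in the IAO basis. As drawn, C2-C5 rises to a double bond and C5-C3 drops to a single bond.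

What stays open in these structures is the order in which Si8 gives up C2 and takes up C3, the place of the transition state on the way, and the height of the barrier. Unless something else is named, an energy here is an electronic energy at B3LYP-D3(BJ)/def2-SVP in the gas phase, and a barrier is counted from the minimum at the reactant end of the path.

The atom to follow along the path is Si8, with its distances to C2 and C3. At 26% of the stretch of the path in which the bonds change the electronic energy at B3LYP-D3(BJ)/def2-SVP in the gas phase is 37.6 kcal/mol above the minimum at the reactant end of the path, with Si8-C3 at 2.66 Å (bond order 0.05), Si8-C2 at 2.11 Å (0.56). Do Si8-C2 and Si8-C3 change together, or one after the other? Along the path Si8-C2 changes before Si8-C3. Bond by bond, Si8-C2 is half changed at 34% of the stretch of the path in which the bonds change, and Si8-C3 is half changed at 69% of that stretch. Where does the transition state lie as Si8 passes from C2 to C3? The transition state lies at 55% of that stretch. For the two bonds at that saddle point, at the transition state, Si8-C2 is further along than Si8-C3. The two forming and breaking bonds have made 54% of their change in bond order at the transition state, on average: by that measure (under 40% early, over 60% late) it is central; where it lies on the way, in per cent of the stretch, is another measure. How high is the barrier for moving Si8 from C2 to C3? The calculation finds a barrier in electronic energy above the minimum at the reactant end of the path at B3LYP-D3(BJ)/def2-SVP in the gas phase that comes to 47.7 kcal/mol. Beside it stands a barrier in electronic energy above the minimum at the reactant end of the path at ωB97M-V/def2-TZVP//B3LYP-D3(BJ)/def2-SVP in the gas phase that comes to 47.6 kcal/mol. The path has a single stage.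

Si8-C3 and Si8-C2 remain the bonds to read beyond the saddle point. At 99% of the stretch of the path in which the bonds change the electronic energy at B3LYP-D3(BJ)/def2-SVP in the gas phase is 26.1 kcal/mol above the minimum at the reactant end of the path, with Si8-C3 at 2.00 Å (bond order 0.73), Si8-C2 at 2.90 Å (0.03). At 99% of that stretch the path is not yet at its end: the energy there lies 20.7 kcal/mol above the minimum at the product end of the path. The step as a whole has a reaction energy in electronic energy between the minima at the two ends of the path at B3LYP-D3(BJ)/def2-SVP in the gas phase that comes to 5.4 kcal/mol.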